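`CCC[C@H:9]([C:7](C)=[O:1])[SiH:2](C)C>>CCC/[CH:9]=[C:7](/C)[O:1][SiH:2](C)C`

`C[C:7](=[O:1])[C@H:9](c1cccnc1)[SiH:2](C)C>>C/[C:7]([O:1][SiH:2](C)C)=[CH:9]/c1cccnc1`

As drawn, from left to right, either reaction is a 1,3-shift of a silyl group from carbon to oxygen.

Only the group on C9 changes between the two reactions: the propyl member carries a propyl group there, the 3-pyridyl member a 3-pyridyl group. The pyridine ring has six atoms, one of them nitrogen, and it joins the rest of the molecule through a ring carbon two bonds away from that nitrogen. Each reactant is a ketone. Its carbonyl carbon C7 bears a methyl group and the double bond to O1, and the neighbouring C9 is a stereocentre that holds a hydrogen, the varied group and the silyl group through Si2. That silicon carries one hydrogen and two methyl groups, and all three stay on it. In both reactions Si2-O1 forms and Si2-C9 breaks. C9-C7 rises to a double bond, and C7-O1 drops to a single bond. The varied group is therefore attached directly to an atom that loses a bond. The products are silyl enol ethers: C9 keeps its hydrogen and the varied group, C7 keeps its methyl group, and O1 links C7 to the dimethylsilyl group.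

The zero of both barriers is the reactant at its lowest located minimum; electronic energy and the gas phase apply to every barrier here; no lower barrier is named where the two lie within 1.0 kcal/mol; each structure is the one optimised at B3LYP-D3(BJ)/def2-SVP, whatever the level of its energy. At B3LYP-D3(BJ)/def2-SVP one finds a barrier of 37.0 kcal/mol for the propyl member and of 35.0 kcal/mol for the 3-pyridyl member: the 3-pyridyl member has the lower barrier, by 2.0 kcal/mol. At B3LYP-D3(BJ)/def2-TZVP the calculation gives 35.3 kcal/mol for the propyl member and 33.6 kcal/mol for the 3-pyridyl member: the 3-pyridyl member has the lower barrier, by 1.7 kcal/mol. The barriers move by -1.7 kcal/mol for the propyl member and by -1.4 kcal/mol for the 3-pyridyl member between B3LYP-D3(BJ)/def2-SVP and B3LYP-D3(BJ)/def2-TZVP; with its sign, as the 3-pyridyl member's barrier less the propyl member's, the gap reads -2.0 kcal/mol and then -1.7 kcal/mol: a move of 0.3 kcal/mol. Taking the counted pairs of the class together, 196 pairs of 185 reactions, 1.6 kcal/mol is the median size of a barrier's move and 0.4 kcal/mol that of a gap's; eight of ten gaps move by 0.7 kcal/mol or less; 127 of the pairs have a gap that is called at B3LYP-D3(BJ)/def2-SVP: at B3LYP-D3(BJ)/def2-TZVP the order is kept in 115 of these, turned round in none and too close to call in 12; the count takes in this pair too. Where a further pair of the class comes in, carry the gap over from B3LYP-D3(BJ)/def2-SVP to B3LYP-D3(BJ)/def2-TZVP unchanged and allow 0.7 kcal/mol, which covers eight cases of ten; against a gap's 0.4 kcal/mol, a barrier's own median move is 1.6 kcal/mol: twice as much or more; none of these numbers says how accurate either level is. For this pair the gap's move is 0.3 kcal/mol: within the 0.7 kcal/mol that covers eight cases of ten; the order of the two holds, with the 3-pyridyl member the lower at B3LYP-D3(BJ)/def2-SVP as at B3LYP-D3(BJ)/def2-TZVP.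

How often such an estimate holds was counted on some computed cases of the class; for further cases it may hold less often.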